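What can I read off this step from its structures alone, and what margin do I keep for the next step of its kind?

Good question, so begin with the groups on and next to the reacting atoms in the drawing: `C[Si](C)(C)[CH:7]=[N+:6]=[N-:1].C[C:8]1=[CH:2]C1>>C[Si](C)(C)[C@@H:7]1[N:6]=[N:1][C@H:2]2C[C@@:8]12C`.

The step drawn here, read from left to right, is a 1,3-dipolar cycloaddition of a diazo compound to an alkene.

The diazo compound `C[Si](C)(C)[CH:7]=[N+:6]=[N-:1]` has a trimethylsilyl group and one hydrogen on C7. Next to C7 stands N6, with the formal plus charge, and N1, at the end of the chain, has the formal minus charge. The alkene `C[C:8]1=[CH:2]C1` is a cyclopropene, a three-membered ring whose third atom is a methylene carbon. Its double bond joins C8, which carries a methyl group, to C2, which carries one hydrogen. The product `C[C@@:8]12C[C@@H:2]1[N:1]=[N:6][C@H:7]2[Si](C)(C)C` is one molecule with two rings. Two bonds are new: C7-C8 forms between the diazo carbon and the methyl-bearing alkene carbon, and N1-C2 forms between the end nitrogen and the other alkene carbon. C7-N6 drops to a single bond, and C8-C2 drops to a single bond. The atoms C7, N6, N1, C2 and C8 make up a five-membered ring, which shares its C8-C2 edge with the three-membered ring. Neither N6 nor N1 carries a formal charge on the product side.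

The two levels differ in how the energy is computed, not in the structures: the geometries are those of B3LYP-D3(BJ)/def2-SVP; reaction energies are differences between the separate, relaxed molecules of the two sides; electronic energies in the gas phase are used throughout. The reaction energy of this step is -49.6 kcal/mol at M06-2X/def2-TZVP, -54.7 kcal/mol at ωB97M-V/def2-TZVP; that is a shift of -5.1 kcal/mol. In this class, with 719 steps counted, the shift has a median of -4.3 kcal/mol, eight of ten from -4.9 kcal/mol to -3.6 kcal/mol; this step, one of those counted, lies under that span. For a further step of this class, the class's rule gives that step's reaction energy at ωB97M-V/def2-TZVP as the one at M06-2X/def2-TZVP less 4.3 kcal/mol, give or take 0.7 kcal/mol (how far that span reaches from its median); such a margin covers the move from one level to the other and says nothing of the error left at the second. For this step the rule yields -49.6 kcal/mol less 4.3 kcal/mol, that is -53.9 kcal/mol; at ωB97M-V/def2-TZVP the calculation gives -54.7 kcal/mol; the difference, 0.8 kcal/mol, is outside the margin.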